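`O=c1o[cH:6][cH:5][cH:9][c:8]1F.C[C:7]#[C:4]c1ccccc1>>C[C:7]1=[C:4](c2ccccc2)[C@@H:6]2OC(=O)[C@@:8]1(F)[CH:9]=[CH:5]2`

`O=c1o[cH:6][cH:5][cH:9][c:8]1F.C[C:7]#[C:4]Br>>C[C:7]1=[C:4](Br)[C@@H:6]2OC(=O)[C@@:8]1(F)[CH:9]=[CH:5]2`

Each of the two reactions drawn here, read from left to right, is a Diels-Alder reaction of a 2-pyrone with an alkyne.

What stays the same in both reactions is the pyrone partner, the methyl group of the alkyne and the set of bonds that change. The pyrone is a six-membered ring that holds one ring oxygen with a carbonyl carbon next to it. From that oxygen the ring runs through C6, C5, C9 and C8 and back to the carbonyl carbon. C8 carries a fluorine atom. In the alkyne, C7 carries the methyl group and is triple-bonded to C4. Two bonds form, C8-C7 and C6-C4, and no bond breaks. C8-C9 and C5-C6 each drop to a single bond, C9-C5 rises to a double bond, and C7-C4 changes from a triple to a double bond. The one group that is changed sits on C4, an atom that gains a bond: the phenyl member has a phenyl ring there, and the bromo member has a bromine atom. Each product is a bicyclic lactone with C6 and C8 as its bridgeheads. Three bridges of two atoms each join them: the ring oxygen with the carbonyl carbon, C5 with C9, and C4 with C7. The fluorine atom now stands on a bridgehead, and the changed group stands on an alkene carbon bonded to bridgehead C6.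

The geometries come from the gas phase for both media; electronic energy and the level B3LYP-D3(BJ)/def2-SVP apply to every barrier here; a barrier means, for both members, the height above the separated molecules; two barriers that lie 1.0 kcal/mol or less apart count as too close to call. The phenyl member's barrier stands at 17.3 kcal/mol and the bromo member's at 15.7 kcal/mol in the gas phase: the bromo member has the lower barrier, by 1.6 kcal/mol. For the phenyl member the barrier in a conductor-like polarizable continuum model of toluene is 18.5 kcal/mol, for the bromo member it is 16.6 kcal/mol; between the two lies a gap of 1.9 kcal/mol, the bromo member being the lower. Set against the gas phase, the conductor-like model of toluene moves the phenyl member's barrier by +1.2 kcal/mol and the bromo member's by +0.9 kcal/mol; with its sign, as the bromo member's barrier less the phenyl member's, the gap reads -1.6 kcal/mol and then -1.9 kcal/mol: a move of 0.3 kcal/mol. With 533 pairs of 315 reactions of this class counted, a barrier's move has a median size of 0.7 kcal/mol, a gap's move one of 0.2 kcal/mol, and eight of ten gaps move by no more than 0.5 kcal/mol; counted over the 344 pairs whose gap is called in the gas phase: the same order in the conductor-like model of toluene in 320, the other order in none, too close to call in 24; this pair is one of those counted. Where a further pair of the class comes in, carry the gap over from the gas phase to the conductor-like model of toluene unchanged and allow 0.5 kcal/mol, which covers eight cases of ten; against a gap's 0.2 kcal/mol, a barrier's own median move is 0.7 kcal/mol: twice as much or more; these numbers are on the change of medium alone, not on how true the continuum model is. For this pair the gap's move is 0.3 kcal/mol: within the 0.5 kcal/mol that covers eight cases of ten; the order of the two holds, with the bromo member the lower in the gas phase as in the conductor-like model of toluene.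

How often such an estimate holds was counted on some computed cases of the class; for further cases it may hold less often.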